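`C1(C[C@](NN=1)(C)C(=O)N(C[CH:3]=[CH2:5])c1[c:1]c(C(F)(F)F)c(cc1OC)C#N)C(F)(F)F`

How close does C1 have to come to C3 at the transition state of this ring closure? Here is the step as drawn: `C1(C[C@](NN=1)(C)C(=O)N(C[CH:3]=[CH2:5])c1[c:1]c(C(F)(F)F)c(cc1OC)C#N)C(F)(F)F>>C1(C(F)(F)F)=NN[C@@](C1)(C)C(=O)N1c2[c:1]([C@@H:3](C1)[CH2:5])c(c(cc2OC)C#N)C(F)(F)F`. This is a five-membered ring closure by an aryl radical onto an allyl group.

Take the left side. C1 is the carbon of the benzene ring that carries the radical. One of its neighbours in that ring bears a trifluoromethyl group, and the other bears a nitrogen. The benzene ring also bears a cyano group and a methoxy group. The nitrogen holds the allyl group, and you can see that C3 is the inner carbon of its double bond and C5 the terminal methylene. The same nitrogen carries a carbonyl group, joined to a ring carbon with a methyl group; that ring has five members, two of them adjacent nitrogens.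

Which bonds change? C3-C1 forms. C5-C3 falls to a single bond, and on the right you find the radical on C5, a methylene end outside the new ring.

So how far apart are C3 and C1 at the transition state, and what has become of C5-C3 there? The calculation returns a C3-C1 distance of 2.35 Å in the transition state, beside C5-C3 measuring 1.34 Å in the transition state. Set that against C5-C3 at 1.32 Å in the path's first minimum. The new ring shows C3-C1 of length 1.53 Å at the end of the path, next to C5-C3 at 1.49 Å at the path's product end.

Now you need energies. For these, gas-phase electronic energy is meant, counted from the starting minimum. Structures and energies were computed with OrbMol v2 (a neural network potential).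

How high is the climb? This closure has a 3.5 kcal/mol barrier. And what of the product side? Here the step has a reaction energy that comes to -32.4 kcal/mol between the path's two minima. The path was followed from one starting conformer. The potential imitates ωB97M-V in def2-TZVPD.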